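`[Pd+:3]<-1([CH2:1][CH2:6]c2cccc(c2/C=C/C(/C=C/c2ccc(N(C)C)cc2)=O)Cl)<-[P:4](C)(CCC[P:5]1(C)C)C`

Next to the metal we find phosphorus atoms P4 and P5, each carrying a pair of methyl groups and linked through a chain of methylene groups, and the methylene carbon C1, which leads on to C6. That carbon holds H6 and an aryl ring. On this ring, the carbon beside the attachment bears a dienone chain ending in a dimethylaminophenyl ring, and the next carbon along bears chlorine. We put the step on the board: `[Pd+:3]<-1([CH2:1][CH2:6]c2cccc(c2/C=C/C(/C=C/c2ccc(N(C)C)cc2)=O)Cl)<-[P:4](C)(CCC[P:5]1(C)C)C>>[PdH+:3]<-1<-2(<-[P:4](C)(CCC[P:5]2(C)C)C)<-[CH:6](c2c(c(ccc2)Cl)/C=C/C(/C=C/c2ccc(cc2)N(C)C)=O)=[CH2:1]1`. In kind, the step is a beta-hydride elimination at cationic palladium. The chelate ring through Pd3, P4, P5 and the chain carbons stays intact from start to end of the drawing. At the start Pd3 carries bis(dimethylphosphino)propane. The source of geometries and energies is OrbMol v2, a neural network potential.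

Now we ask what the board leaves open. Which atoms trade partners, and what happens to C6 in the exchange? By the drawing, Pd3-H6 forms, and C6-H6 breaks; C6 joins Pd3 as part of the bound alkene. Does anything already reach the metal at the start? The drawing omits it, but at the start H6 and C6 are already held by Pd3, an agostic contact. Which groups stand opposite the phosphorus atoms? On Pd3, C1 lies opposite P5 at the start and the former H6 opposite P4 at the end, and no rearranged form was calculated. What charge do we assign, and what surrounds the complex? The whole is a singly charged cation, taken without a counterion.

We walk the atoms along the path, beginning with the hydrogen. C6-H6 moves from 1.20 Å before the step to 1.68 Å in the transition state. Pd3-H6 moves from 1.58 Å at the saddle to 1.57 Å after the step. Next we watch the carbons on the metal. Pd3-C6 is 2.32 Å before the step and 2.29 Å at the transition state. Pd3-C1 reads 2.15 Å at the transition state, against 2.04 Å before the step and 2.32 Å after the step. The link between those carbons comes after them. C1-C6 is 1.49 Å before the step, 1.41 Å at the saddle point and 1.36 Å after the step. Last come the arms of the chelate. Pd3-P4 runs from 2.25 Å through 2.32 Å at the saddle point to 2.38 Å. Before the step Pd3-P5 is 2.35 Å, at the transition state 2.29 Å, after the step 2.25 Å.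

With the shape on the board, we turn to the energies and where they come from. OrbMol v2 imitates ωB97M-V/def2-TZVPD, and a small network taught at this level on similar steps corrected its electronic energies. We write a further note in the margin. Zero-point energy is not part of the electronic energies, while a hydrogen moves in this step. Barriers count from the first minimum, as gas-phase electronic energy. On that scale the path makes a climb of 4.2 kcal/mol to the saddle point. The path started from one starting conformer. The end lies 4.9 kcal/mol below the start.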